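A: Which number do I quote as the barrier of this step?

B: Start from the drawing: `CC(C)(C)/[CH:6]=[CH:2]/[CH2:4][B:3](Cl)Cl>>CC(C)(C)[C@@H:6]([CH:2]=[CH2:4])[B:3](Cl)Cl`. In the reactant, C6 carries the tert-butyl group and stands at one end of the double bond to C2. C4 is a methylene carbon, and B3 sits on it with its two chlorine atoms. In the product, B3 sits on C6 beside the tert-butyl group, and C4 is the terminal carbon of a vinyl group. The B3-C4 bond breaks and the B3-C6 bond forms, while C2-C4 rises to a double bond and C2-C6 drops to a single bond.

The step drawn here, read from left to right, is a 1,3-borotropic shift of an allylboron compound.

The forecaster pictured boron bridging C4 and C6 across the allyl unit. It reasoned that the two chlorine atoms would donate lone-pair density into the empty boron orbital and dampen its pull toward the alkene. It argued that the tert-butyl group on C6 would hinder the approach of boron and add to the barrier. The product was thought to lie above the reactant. The forecaster reasoned that the product would carry a terminal vinyl group in place of an internal trans alkene. It judged that boron and the tert-butyl group on one carbon would push the product further up.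

Now to your question. One saddle point carries several correct numbers, and each needs its label. The convention comes in here: unless something else is named, an energy here is an electronic energy at ωB97M-V/def2-TZVP on geometries from B3LYP-D3(BJ)/def2-SVP in the gas phase, and a barrier is counted from the reactant at its lowest located minimum. On that footing, the saddle point stands at a barrier in electronic energy above the reactant at its lowest located minimum at ωB97M-V/def2-TZVP//B3LYP-D3(BJ)/def2-SVP in the gas phase that comes to 21.5 kcal/mol. The blind forecast of 22.0 kcal/mol for the barrier in electronic energy above the reactant at its lowest located minimum at ωB97M-V/def2-TZVP//B3LYP-D3(BJ)/def2-SVP in the gas phase came out 0.5 kcal/mol too high, which counts as a hit.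

Now walk through the kinds of energy. The first stop is a barrier in electronic energy with zero-point energy above the reactant at its lowest located minimum at ωB97M-V/def2-TZVP//B3LYP-D3(BJ)/def2-SVP in the gas phase that comes to 21.3 kcal/mol. The enthalpy comes in as a barrier in enthalpy above the reactant at its lowest located minimum at ωB97M-V/def2-TZVP//B3LYP-D3(BJ)/def2-SVP in the gas phase that comes to 20.6 kcal/mol. For the free energy, the harmonic treatment gives a barrier in free energy (harmonic, 1 atm) above the reactant at its lowest located minimum at ωB97M-V/def2-TZVP//B3LYP-D3(BJ)/def2-SVP in the gas phase that comes to 23.9 kcal/mol. Treating the low modes after Grimme gives a barrier in free energy (low modes after Grimme, 1 atm) above the reactant at its lowest located minimum at ωB97M-V/def2-TZVP//B3LYP-D3(BJ)/def2-SVP in the gas phase that comes to 22.6 kcal/mol.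

The standard state fixes the reference concentration or pressure at which each species' free energy is counted, with a fixed concentration being the choice for dissolved species. Both treatments also exist in that second standard state. Harmonically, the climb comes to a barrier in free energy (harmonic, 1 M) above the reactant at its lowest located minimum at ωB97M-V/def2-TZVP//B3LYP-D3(BJ)/def2-SVP in the gas phase that comes to 23.9 kcal/mol. With Grimme's low modes, the calculation arrives at a barrier in free energy (low modes after Grimme, 1 M) above the reactant at its lowest located minimum at ωB97M-V/def2-TZVP//B3LYP-D3(BJ)/def2-SVP in the gas phase that comes to 22.6 kcal/mol.

There is also the question of where the count begins. The minimum at the reactant end of the path is a starting point of its own, and from it one meets a barrier in electronic energy above the minimum at the reactant end of the path at ωB97M-V/def2-TZVP//B3LYP-D3(BJ)/def2-SVP in the gas phase that comes to 21.5 kcal/mol.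

Now to where the step leads. The path ends with a reaction energy of 3.4 kcal/mol in electronic energy between the minima at the two ends of the path at ωB97M-V/def2-TZVP//B3LYP-D3(BJ)/def2-SVP in the gas phase. The path also shows a reaction energy of 3.4 kcal/mol in electronic energy between the minima at the two ends of the path at B3LYP-D3(BJ)/def2-SVP in the gas phase. The two sides have a reaction energy of 3.4 kcal/mol in electronic energy between the separate, relaxed molecules of the two sides at ωB97M-V/def2-TZVP//B3LYP-D3(BJ)/def2-SVP in the gas phase. The blind forecast of 5.0 kcal/mol for the reaction energy in electronic energy between the separate, relaxed molecules of the two sides at ωB97M-V/def2-TZVP//B3LYP-D3(BJ)/def2-SVP in the gas phase came out 1.6 kcal/mol too high, which counts as a hit.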